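The bonds that form and break are read first from the step, which takes a copper hydride alkene complex to an alkyl copper complex: `[CuH:3]<-1(<-[CH2:1]=[CH:2]1CN(C1NCCN=1)c1c(cccc1Cl)Cl)<-[C]1N(c2c(cccc2C)C)C=CN1c1c(cccc1C)C>>[Cu:3]([CH2:1][CH2:2]CN(c1c(cccc1Cl)Cl)C1=NCCN1)<-[C]1N(C=CN1c1c(C)cccc1C)c1c(C)cccc1C`. By the drawing, C2-H3 forms, and Cu3-H3 and Cu3-C2 break. H3 is the atom that travels, and the organic chain stays on Cu3 through C1. The step is the shift of a hydride from copper to the inner carbon of a bound alkene. At the start Cu3 bears a dixylyl imidazolylidene carbene. Each ring nitrogen of that carbene carries an aryl ring with methyl groups on both ortho carbons. Beside the carbene, Cu3 carries H3 and the side-on alkene C1-C2, the end of an allyl group. The nitrogen at the other end of that allyl group also carries a dichlorophenyl group and a cyclic amidine. Three matters stay open in the drawing. Which alkene carbon takes H3? The direction of addition was fixed by the drawing and not found by the calculation, and the direction that puts Cu3 on C2 is not part of this account. Which spin state applies? All three points were computed with paired spins, as a singlet. Does another group of the molecule compete? No other reactive group of the molecule was tried. The shape and the energies come next, and the method stands first. The origin of the geometries and energies is the neural network potential OrbMol v2; the potential was trained to reproduce ωB97M-V/def2-TZVPD, and a small network, taught at that level on copper hydride insertions that leave copper on the inner carbon and on like steps at other metals, but on none that leave copper on the end carbon, corrected both geometries and energies. How has the core changed at the saddle point? Cu3-H3 is 1.57 Å before the step and 1.62 Å at the saddle point. Cu3-C2 is 2.03 Å both before the step and at the transition state. Before the step C2-C1 is 1.38 Å, at the saddle point 1.44 Å. C2-H3 reads 1.58 Å at the saddle point. After the step Cu3 is bonded to C1, the former H3 is bonded to C2, and a propyl chain links Cu3 to the nitrogen. Bond lengths at the end are not given, as too few were checked. How does the energy run? Counting starts at the first minimum, in gas-phase electronic energy. The step passes over a 15.5 kcal/mol barrier. The barrier comes from one starting conformer. The step ends 19.2 kcal/mol below its start, and the product faces a return barrier of 34.7 kcal/mol. Zero-point energy is missing from the electronic energies, and a hydrogen moves in this step.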